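`CC(C)(C)[C:4]([S:3][CH2:2][CH:7]=[CH2:6])=[CH2:8]>>CC(C)(C)[C:4](=[S:3])[CH2:8][CH2:6][CH:7]=[CH2:2]`

`C[Si](C)(C)[C:4]([S:3][CH2:2][CH:7]=[CH2:6])=[CH2:8]>>C[Si](C)(C)[C:4](=[S:3])[CH2:8][CH2:6][CH:7]=[CH2:2]`

Taken from left to right as drawn, the one reaction is a Claisen-type [3,3]-sigmatropic rearrangement of an allyl vinyl or allyl aryl ether, sulfide or amine and so is the other.

Both reactions share the same reacting atoms, labelled alike, and the same changes of bonds, with one molecule on each side of the arrow. On the left-hand side of each stands an allyl vinyl sulfide: sulfur S3 carries the allyl chain through C2, with C6 as its terminal carbon, and the vinyl unit through C4, with C8 as its methylene end. On the right-hand side stands an open-chain thioketone with a terminal alkene at the end of its chain, and there C2 is the methylene end.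

The right-hand side has a new bond, C8-C6, that the left-hand side lacks, and S3-C2 is gone. C4-S3 rises to a double bond, and so does C2-C7. C8-C4 drops to a single bond, and so does C7-C6.

The one group that is changed stands on C4: a tert-butyl group in the tert-butyl member, a trimethylsilyl group in the trimethylsilyl member. On the left-hand side it sits on the vinyl carbon bonded to S3. On the right-hand side it sits on the thioketone carbon. On both sides, then, it stands directly on an atom whose bonds change.

One definition serves both members: right-hand side less left-hand side, taken between the reactant and the product, each at its lowest located minimum; the same structures, those optimised at B3LYP-D3(BJ)/def2-SVP, are used at both levels; lower means further towards the negative; at 1.0 kcal/mol or less apart, two reaction energies are too close to call; gas phase and electronic energy are common to the four reaction energies.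

At B3LYP-D3(BJ)/def2-SVP the reaction energy of the tert-butyl member is -6.1 kcal/mol and that of the trimethylsilyl member -3.1 kcal/mol; the difference comes to 3.0 kcal/mol, and the lower value belongs to the tert-butyl member.

At ωB97M-V/def2-TZVP, -4.3 kcal/mol is computed as the reaction energy of the tert-butyl member, -0.7 kcal/mol as that of the trimethylsilyl member: the tert-butyl member is lower in reaction energy by 3.6 kcal/mol.

Subtracting the tert-butyl member's reaction energy from the trimethylsilyl member's gives the energy of a formal exchange: the trimethylsilyl member's reaction forwards, the tert-butyl member's backwards.

The step from B3LYP-D3(BJ)/def2-SVP to ωB97M-V/def2-TZVP changes the reaction energy of the tert-butyl member by +1.8 kcal/mol and that of the trimethylsilyl member by +2.4 kcal/mol; the difference reads +3.0 kcal/mol at B3LYP-D3(BJ)/def2-SVP and +3.6 kcal/mol at ωB97M-V/def2-TZVP and so changes by 0.6 kcal/mol.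

For this class the count runs over 1,459 pairs, which draw on 1,490 reactions: signs aside, the median is 1.1 kcal/mol for a reaction energy's shift and 0.7 kcal/mol for a difference's change, and 1.5 kcal/mol bounds the change in eight pairs out of ten; of 1,071 pairs with a lower member at B3LYP-D3(BJ)/def2-SVP, that member is still the lower at ωB97M-V/def2-TZVP in 929, the other one in 1, and the call is too close in 141; this pair was itself counted.

In the case of one more pair from this class, the difference at B3LYP-D3(BJ)/def2-SVP is kept as the estimate at ωB97M-V/def2-TZVP, with 1.5 kcal/mol either way covering eight cases out of ten; the ranking is kept in 929 of 1,071 ranked pairs; for a single reaction energy the median shift is 1.1 kcal/mol, above the difference's 0.7 kcal/mol yet under two times that; agreement between the two settings is counted; the accuracy of either level is a separate matter.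

The rule, applied to this pair, misses by 0.6 kcal/mol, within the 1.5 kcal/mol allowed; at B3LYP-D3(BJ)/def2-SVP as at ωB97M-V/def2-TZVP, the lower reaction energy belongs to the tert-butyl member.

How often such an estimate holds was counted on some computed cases of the class; for further cases it may hold less often.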